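Exam question: for the reaction `c1coc(-c2cc[c:7]([N+:5]#[C-:9])cc2)c1>>c1coc(-c2cc[c:7]([C:9]#[N:5])cc2)c1`, which bonds change between the labelled atoms, and what barrier does the step have?

C7-C9 has to form and C7-N5 has to break. As drawn, from left to right, this step is a rearrangement of an isocyanide to a nitrile.

The reactant is built on a benzene ring with two substituents at opposite ring positions, and the other four ring carbons each bear a hydrogen. One substituent is a furan ring, five atoms of which one is oxygen, joined to the benzene ring through the furan carbon next to that oxygen. The other substituent stands on C7, the reacting ring carbon, and it is the isocyano group. N5 is the atom of this group bonded to the ring: it has C7 and C9 as its two neighbours and carries a formal positive charge. C9 is the terminal atom of the group: it has N5 as its one neighbour, bears no hydrogen and carries a formal negative charge. A triple bond joins N5 and C9. Beside its substituent, C7 has two neighbours, both carbons of the benzene ring.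

The product has C7-C9 as its new bond. C7 now bears C9, C9 bears C7 and the triple bond to N5, and N5 is the terminal atom of a cyano group, with C9 as its one neighbour. The product carries formal charges on neither atom. The furan ring, the benzene ring and the bond joining them are drawn the same on both sides of the arrow, and the two molecules are isomers.

Counted from the reactant at its lowest located minimum; in this class one molecule passes through the saddle point; all at B3LYP-D3(BJ)/def2-SVP in the gas phase, the geometries and harmonic frequencies too. Zero-point energy is what a molecule's vibrations keep at absolute zero; a barrier takes in its change from starting point to saddle point. 41.7 kcal/mol in electronic energy, 40.1 kcal/mol with zero-point energy: a correction of -1.6 kcal/mol. Over 192 counted reactions of the class: a median of -1.6 kcal/mol, -1.8 kcal/mol to -1.6 kcal/mol for four in five. A margin of 0.2 kcal/mol around the electronic barrier less 1.6 kcal/mol took in at least four in five of these reactions: keep it for a further reaction. Here: 40.1 kcal/mol with the median correction, 40.1 kcal/mol by the calculation: 0.0 kcal/mol apart, inside the margin.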